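At the reactant end of the path two separate molecules lie side by side: `CC(=O)[N-:6][N+:3](C)=[CH2:4]` and `COC[CH:5]=[CH2:8]`. In the former, the methylene carbon C4 is drawn with a double bond to N3, which carries a methyl group and the formal positive charge; N3 is joined in turn to N6, which carries the formal negative charge and the acetyl group. The three atoms C4, N3 and N6 make up a chain with an open valence site at each end. In the latter, the terminal methylene carbon C8 is doubly bonded to C5, and C5 bears the methoxymethyl group. The product is `COC[C@H:5]1[N:6](C(C)=O)[N:3](C)[CH2:4][CH2:8]1`, a saturated five-membered ring with two adjacent nitrogen atoms. Reading reactants against product names the changes. C4-C8 forms. N6-C5 forms. C4-N3 drops to a single bond, and C8-C5 drops to a single bond. The formal charges on N3 and N6 are gone in the product, and C5 has become a stereocentre that holds the methoxymethyl group next to the acylated nitrogen. The calculated transition state has the endo shape.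

Three questions remain open. How high is the barrier? Where on the path does the transition state lie? Do the changes come in a single sweep, or is there a pause between them?

Two conventions are needed to follow the path: the bond orders are of Wiberg's kind, in the IAO basis, and what follows is electronic energy at B3LYP-D3(BJ)/def2-SVP in the gas phase wherever nothing else is named, with each barrier counted from the complex of the two partners. The quantities to watch are the two contacts between the partners, carbon to carbon and nitrogen to carbon, with their lengths and bond orders. On the climb, 26% into the stretch of the path in which the bonds change, the electronic energy at B3LYP-D3(BJ)/def2-SVP in the gas phase stands at 7.4 kcal/mol above the complex of the two partners; C4-C8 is 2.45 Å long (bond order 0.17), N6-C5 is 2.48 Å long (0.13). The next thing to look for is the top of the profile. In the calculation, the transition state lies at 42% of the stretch of the path in which the bonds change, and judged by how far the bond changes have come, the transition state is early. The climb to this point comes out as a 9.6 kcal/mol barrier in electronic energy above the complex of the two partners at B3LYP-D3(BJ)/def2-SVP in the gas phase; a single-point energy on the same geometries yields a 13.5 kcal/mol barrier in electronic energy above the complex of the two partners at ωB97M-V/def2-TZVP//B3LYP-D3(BJ)/def2-SVP in the gas phase. As for the sweep of the changes, along the path the bonds change in one stage. Each new contact can also be located by its midpoint: C4-C8 is half changed at 49% of the stretch of the path in which the bonds change, and N6-C5 is half changed at 62% of that stretch. What remains is the product end, where the ring atoms are to be compared with ordinary single bonds and the energy with that of the starting complex: 98% into the stretch of the path in which the bonds change, the electronic energy at B3LYP-D3(BJ)/def2-SVP in the gas phase stands at 28.1 kcal/mol below the complex of the two partners; C4-C8 is 1.55 Å long (bond order 0.97), N6-C5 is 1.66 Å long (0.86).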